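`O=C1CC[N+:1](=[CH2:5])[N-:3]1.COC(=O)CC[C:2]#[CH:4]`

On one side stands a five-membered lactam ring. Its ring nitrogen N3 carries the negative charge and is bonded to the carbonyl carbon and to N1. N1 carries the positive charge and holds the methylene carbon C5 by a double bond. On the other side stands a terminal alkyne. C4 bears one hydrogen, and C2 bears a two-carbon chain that ends in the methyl ester group. The step as drawn is `O=C1CC[N+:1](=[CH2:5])[N-:3]1.COC(=O)CC[C:2]#[CH:4]>>COC(=O)CC[C:2]1=[CH:4][N:3]2C(=O)CC[N:1]2[CH2:5]1`.

The step drawn here, read from left to right, is a 1,3-dipolar cycloaddition of an azomethine imine to an alkyne.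

Two bonds must form, C5-C2 and N3-C4; C5-N1 drops to a single bond and C2-C4 drops to a double bond.

The forecaster judged the remote ester group to leave the alkyne neither activated nor deactivated. It reasoned that an alkyne should need a larger distortion than a comparable alkene and so should react less readily. The forecaster reasoned that two pi bonds would be traded for two new single bonds. It expected the charge-separated dipole to be neutralized. It thought, mistakenly, that the carbon-carbon double bond kept in the product should make the energy release somewhat smaller than for an alkene; addition to an alkyne as a rule releases more, because the pi bond lost is weaker.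

As a convention for what follows, unless something else is named, barriers are counted from the separated molecules and given in electronic energy, in the gas phase, at ωB97M-V/def2-TZVP//B3LYP-D3(BJ)/def2-SVP. For the saddle point of this step, the calculation arrives at a barrier of 9.7 kcal/mol at ωB97M-V/def2-TZVP//B3LYP-D3(BJ)/def2-SVP in the gas phase, in electronic energy, above the separated molecules. The blind forecast of 22.0 kcal/mol for the barrier in electronic energy above the separated molecules at ωB97M-V/def2-TZVP//B3LYP-D3(BJ)/def2-SVP in the gas phase came out 12.3 kcal/mol too high.

The kinds of energy come next, beginning from that bare electronic figure. Zero-point energy is the vibrational energy that a molecule keeps even at absolute zero. With that term in place, the saddle point lies at a barrier of 11.6 kcal/mol at ωB97M-V/def2-TZVP//B3LYP-D3(BJ)/def2-SVP in the gas phase, in electronic energy with zero-point energy, above the separated molecules. Next comes a barrier of 10.8 kcal/mol at ωB97M-V/def2-TZVP//B3LYP-D3(BJ)/def2-SVP in the gas phase, in enthalpy, above the separated molecules. Free energy then brings a barrier of 25.7 kcal/mol at ωB97M-V/def2-TZVP//B3LYP-D3(BJ)/def2-SVP in the gas phase, in free energy (harmonic, 1 atm), above the separated molecules. Treating the low modes separately yields a barrier of 25.9 kcal/mol at ωB97M-V/def2-TZVP//B3LYP-D3(BJ)/def2-SVP in the gas phase, in free energy (low modes after Grimme, 1 atm), above the separated molecules. A change of standard state gives a barrier of 23.8 kcal/mol at ωB97M-V/def2-TZVP//B3LYP-D3(BJ)/def2-SVP in the gas phase, in free energy (harmonic, 1 M), above the separated molecules. The same change with the low modes treated separately gives a barrier of 24.0 kcal/mol at ωB97M-V/def2-TZVP//B3LYP-D3(BJ)/def2-SVP in the gas phase, in free energy (low modes after Grimme, 1 M), above the separated molecules.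

The level of theory is the next thing to vary, and here the geometries stay as they are. Level after level on the same structures (the saddle point and the minima on both sides, from B3LYP-D3(BJ)/def2-SVP), the barrier in electronic energy above the separated molecules in the gas phase reads 4.2 kcal/mol at B3LYP-D3(BJ)/def2-SVP, 13.7 kcal/mol at B3LYP/6-31G(d), 8.9 kcal/mol at M06-2X/6-311+G(d,p), 11.9 kcal/mol at ωB97X-D/def2-TZVP and 9.7 kcal/mol at ωB97M-V/def2-TZVP. Set as differences, with B3LYP-D3(BJ)/def2-SVP as the reference, B3LYP/6-31G(d)//B3LYP-D3(BJ)/def2-SVP gives a barrier, counted from the separated molecules, that is 9.5 kcal/mol higher, in electronic energy in the gas phase. Likewise, with B3LYP-D3(BJ)/def2-SVP as the reference, M06-2X/6-311+G(d,p)//B3LYP-D3(BJ)/def2-SVP gives a barrier, counted from the separated molecules, that is 4.7 kcal/mol higher, in electronic energy in the gas phase. In the same way, with B3LYP-D3(BJ)/def2-SVP as the reference, ωB97X-D/def2-TZVP//B3LYP-D3(BJ)/def2-SVP gives a barrier, counted from the separated molecules, that is 7.7 kcal/mol higher, in electronic energy in the gas phase.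

The step leads to the product `COC(=O)CCC1=CN2C(=O)CCN2C1`. The calculation reports a reaction energy of -49.9 kcal/mol at ωB97M-V/def2-TZVP//B3LYP-D3(BJ)/def2-SVP in the gas phase, in electronic energy, between the minima at the two ends of the path. The geometry's own level yields a reaction energy of -49.5 kcal/mol at B3LYP-D3(BJ)/def2-SVP in the gas phase, in electronic energy, between the minima at the two ends of the path. The separated molecules show a reaction energy of -59.5 kcal/mol at ωB97M-V/def2-TZVP//B3LYP-D3(BJ)/def2-SVP in the gas phase, in electronic energy, between the separate, relaxed molecules of the two sides. The blind forecast of -52.0 kcal/mol for the reaction energy in electronic energy between the separate, relaxed molecules of the two sides at ωB97M-V/def2-TZVP//B3LYP-D3(BJ)/def2-SVP in the gas phase came out 7.5 kcal/mol too high.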